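Start with the drawing, `O=c1o[cH:4][c:3](Cl)[cH:8][cH:2]1.[CH:5]#[CH:6]>>O=C1O[C@H:4]2[C:3](Cl)=[CH:8][C@@H:2]1[CH:5]=[CH:6]2`, and with what sits around each atom that takes part. The left-hand molecule is a six-membered ring holding one oxygen and a carbonyl group. C2 stands next to the carbonyl carbon, and C4 stands next to the ring oxygen. The chlorine is on C3, the atom between C4 and C8. C8 carries only a hydrogen, and so do C2 and C4. The partner is as bare as a molecule gets: C5 and C6 each carry one hydrogen and nothing else.

The step drawn here, read from left to right, is a Diels-Alder reaction of a 2-pyrone with an alkyne.

C2-C5 and C4-C6 are the new bonds. C2-C8 drops to a single bond, C3-C4 drops to a single bond, and C3-C8 rises to a double bond. C5-C6 is drawn triple on the left and double on the right.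

How high is the climb to the saddle point? From where is it counted? And how much does the figure move when the method changes? "The barrier" of this step can be quoted as several different figures.

The level is ωB97M-V/def2-TZVP//B3LYP-D3(BJ)/def2-SVP in the gas phase and the energies are given in electronic energy, unless something else is named; a barrier is counted from the separated molecules. On that footing, the calculation gives a barrier in electronic energy above the separated molecules at ωB97M-V/def2-TZVP//B3LYP-D3(BJ)/def2-SVP in the gas phase that comes to 21.2 kcal/mol.

The two partners can also start from a complex at the reactant end of the path. The same saddle point then carries a barrier in electronic energy above the complex of the two partners at ωB97M-V/def2-TZVP//B3LYP-D3(BJ)/def2-SVP in the gas phase that comes to 24.8 kcal/mol. Both figures describe one saddle point, and only the starting point differs.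

The distance between the two starting points can also be read at the level used for the geometries. Counted from the complex of the two partners the barrier in electronic energy at B3LYP-D3(BJ)/def2-SVP in the gas phase is 4.6 kcal/mol higher than counted from the separated molecules. Keep basis-set superposition in mind: with a double-zeta basis, partners that sit close use each other's basis functions, so the complex and the saddle point both come out a few kcal/mol too low relative to the separated molecules.

Now the method. The structures stay exactly as they are, and only the energy calculation on them changes. With the saddle point and the minima on both sides kept as optimised at B3LYP-D3(BJ)/def2-SVP, the barrier in electronic energy above the separated molecules in the gas phase comes to 17.5 kcal/mol at B3LYP-D3(BJ)/def2-SVP, 16.3 kcal/mol at B3LYP-D3(BJ)/6-31G(d), 14.6 kcal/mol at PBE0-D3(BJ)/def2-SVP, 22.4 kcal/mol at ωB97X-D/6-311+G(d,p) and 21.2 kcal/mol at ωB97M-V/def2-TZVP.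

Each of the first three can be set against the level of the geometries. Keeping the functional and swapping the basis set, in electronic energy in the gas phase, the change from B3LYP-D3(BJ)/def2-SVP to B3LYP-D3(BJ)/6-31G(d)//B3LYP-D3(BJ)/def2-SVP lowers the barrier, counted from the separated molecules, by 1.2 kcal/mol. Keeping the basis set and swapping the functional, in electronic energy in the gas phase, the change from B3LYP-D3(BJ)/def2-SVP to PBE0-D3(BJ)/def2-SVP//B3LYP-D3(BJ)/def2-SVP lowers the barrier, counted from the separated molecules, by 2.9 kcal/mol. With both swapped, in electronic energy in the gas phase, the change from B3LYP-D3(BJ)/def2-SVP to ωB97X-D/6-311+G(d,p)//B3LYP-D3(BJ)/def2-SVP raises the barrier, counted from the separated molecules, by 4.9 kcal/mol.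

Where does the step lead once both new bonds are closed? The step shows a -36.2 kcal/mol reaction energy in electronic energy between the minima at the two ends of the path at B3LYP-D3(BJ)/def2-SVP in the gas phase. The same step carries a -38.8 kcal/mol reaction energy in electronic energy between the minima at the two ends of the path at ωB97M-V/def2-TZVP//B3LYP-D3(BJ)/def2-SVP in the gas phase.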